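`CCOC(=O)[C:2]([CH-:4][N+:5]#[C:10]C)=[C:9](C)[CH3:3]`

A: One bond has to form and one has to break: H3-C10 forms and H3-C3 breaks. The step as drawn is `CCOC(=O)[C:2]([CH-:4][N+:5]#[C:10]C)=[C:9](C)[CH3:3]>>CCOC(=O)/[C:2](=[CH:4]/[N:5]=[CH:10]/C)[C:9](C)=[CH2:3]`.

B: Name it for me, then walk me through the atoms.

A: As drawn, from left to right, this step is a [1,6] shift of hydrogen from a methyl group, cis to the dipole on the far carbon of the vinyl group, to the nitrile carbon of a C-vinyl nitrile ylide, giving a 2-azatriene.

B: Where does H3 start?

A: H3 sits on C3, a methyl carbon attached to C9. C9 also carries a second methyl group and is double-bonded to C2. C2 bears the ester group and C4. C4 carries the formal negative charge and is joined to N5, which carries the formal positive charge. C10 is bound to N5 and bears a methyl group.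

B: And where does H3 have to go?

A: To C10. The chain from C3 through C9, C2, C4 and N5 to C10 counts six atoms.

B: What else does the drawing ask of that chain?

A: C3-C9 rises to a double bond, C9-C2 drops to a single bond, C2-C4 rises to a double bond, and N5-C10 drops from a triple to a double bond. In the drawn product C3 is a methylene end on C9, and both formal charges are gone. The ester group and the methyl groups on C9 and C10 take no part in the bonds that the drawing changes.

B: And C10 in the product?

A: C10 then carries the former H3, its methyl group and N5.

B: Fix the conventions for me.

A: Unless something else is named, barriers are counted from the minimum at the reactant end of the path and given in electronic energy, in the gas phase, at B3LYP-D3(BJ)/def2-SVP. Likewise, by bond order is meant the Wiberg bond order in the IAO basis, by charge the IAO charge.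

B: Look at H3, between C3 and C10. What do its two distances show?

A: Once 22% of the stretch of the path in which the bonds change lies behind, the electronic energy at B3LYP-D3(BJ)/def2-SVP in the gas phase has come to 4.8 kcal/mol above the minimum at the reactant end of the path; H3-C10 measures 1.92 Å (bond order 0.09), H3-C3 measures 1.13 Å (0.85).

B: How high does the path go?

A: The calculation gives a barrier of 8.5 kcal/mol at B3LYP-D3(BJ)/def2-SVP in the gas phase, in electronic energy, above the minimum at the reactant end of the path. Beside it stands a barrier of 11.8 kcal/mol at ωB97M-V/def2-TZVP//B3LYP-D3(BJ)/def2-SVP in the gas phase, in electronic energy, above the minimum at the reactant end of the path. The path has a single stage.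

B: Where does the transition state lie?

A: 59% of the stretch of the path in which the bonds change lies before the transition state, and judged by how far the bond changes have come, the transition state is early.

B: And H3 at that point?

A: Once 59% of the stretch of the path in which the bonds change lies behind, the electronic energy at B3LYP-D3(BJ)/def2-SVP in the gas phase has come to 8.5 kcal/mol above the minimum at the reactant end of the path; H3-C10 measures 1.46 Å (bond order 0.37), H3-C3 measures 1.29 Å (0.56). The point at 59% of that stretch is not the path's end: its energy stands 30.1 kcal/mol above the minimum at the product end of the path. The step has a reaction energy of -21.6 kcal/mol at B3LYP-D3(BJ)/def2-SVP in the gas phase, in electronic energy, between the minima at the two ends of the path.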